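The bonds to be made and broken in this step are read off the labelled reaction `CC(C)O[C-:2]([CH:7]=[CH2:4])[N+:9]#[C:3]C>>CC(C)O[C:2]1=[CH:7][CH2:4][C:3](C)=[N:9]1`. As drawn, from left to right, this step is a 1,5-electrocyclisation of a C-vinyl nitrile ylide. One new bond has to be made, C3-C4, and every pair of atoms joined in the reactant stays joined in the product, which leaves nothing to break. The reactant holds a chain of five atoms in the order C4, C7, C2, N9, C3. C4 is the terminal methylene carbon of the vinyl group and bears two hydrogens. C7 is the inner vinyl carbon, with one hydrogen, and is double-bonded to C4. C2 carries the formal negative charge; it is bonded to C7, to N9 and to the oxygen of an isopropoxy group, and it bears no hydrogen. N9 carries the formal positive charge and is joined to C2 by a single bond and to C3 by a triple bond. C3 ends the chain and bears a methyl group. The two ends of the chain are therefore C4 and C3, and these are the atoms that meet. In the product, C3-C4 closes a five-membered ring of C2, C7, C4, C3 and N9. C2-C7 rises to a double bond, C7-C4 drops to a single bond, and the triple bond between N9 and C3 is now a double bond. C2-N9 is drawn as a single bond on both sides. C4 is now a ring methylene, C3 still bears the methyl group, C2 still bears the isopropoxy group, and the two formal charges are gone. Both barriers are electronic energies in the gas phase, counted from the reactant at its lowest located minimum, on geometries from B3LYP-D3(BJ)/def2-SVP. The barrier of this step: 10.3 kcal/mol at B3LYP-D3(BJ)/def2-SVP; 9.9 kcal/mol at B3LYP-D3(BJ)/def2-TZVP; the move, -0.4 kcal/mol. In its class, 66 steps computed alike, the same change comes to -0.7 kcal/mol in the median and to between -1.2 kcal/mol and -0.5 kcal/mol in eight of ten: this step lies over the upper end of that span. What to allow for on a next step of this class computed alike: 0.5 kcal/mol around the barrier at B3LYP-D3(BJ)/def2-SVP with the class's median added, as in eight of ten or more of these steps. On this step itself 10.3 kcal/mol with the median added gives 9.6 kcal/mol, 0.3 kcal/mol from the 9.9 kcal/mol at B3LYP-D3(BJ)/def2-TZVP: within that allowance; that allowance is the span's longer side: a step can lie beyond the nearer end of the span and within the allowance; with nothing added the two barriers lie 0.4 kcal/mol apart; this step is one of the 66 steps counted.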